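`COC[NH2+:7][BH3-:4].C1CC1[CH:5]=[O:1]>>COC[NH:7][BH2:4].C1CC1[CH2:5][OH:1]`

`CCC[NH2+:7][BH3-:4].C1CC1[CH:5]=[O:1]>>CCC[NH:7][BH2:4].C1CC1[CH2:5][OH:1]`

The two reactions shown share their class: either one, taken from left to right as drawn, is a transfer of two hydrogens from an amine borane to a carbonyl group.

Same in the methoxymethyl member and the propyl member: the left-hand side pairs an amine borane with an aldehyde bearing a cyclopropyl group, and the right-hand side pairs an alcohol bearing that cyclopropyl group with a neutral molecule in which N7 is bonded to B4. On the left, N7 carries H7 and a formal plus charge, B4 carries H4 and a formal minus charge, and C5 is doubly bonded to O1. Now the bond changes, told once for both members. New on the right: H7-O1 and H4-C5. Gone: H7-N7 and B4-H4. C5-O1 drops to a single bond, and the formal charges on N7 and B4 are gone as well.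

The one group that differs between the members is the one on N7: methoxymethyl in the methoxymethyl member, propyl in the propyl member. On both sides of each reaction it sits directly on N7, an atom whose bonds change. Each group is attached to N7 through a methylene carbon. Two atoms out from N7, the methoxymethyl group has an ether oxygen and the propyl group a methylene carbon; each group ends in a methyl.

Lower means more negative or less positive, and a lower member is named only where the two differ by more than 1.0 kcal/mol; in the solvent model no structure is relaxed again: reactants and products stand as optimised in the gas phase; right-hand side less left-hand side, taken between the separate, relaxed molecules of the two sides: that is either member's reaction energy; only the medium changes; the reaction energies stay electronic and at B3LYP-D3(BJ)/def2-SVP.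

In the gas phase the methoxymethyl member shows a reaction energy of -18.6 kcal/mol, the propyl member one of -17.4 kcal/mol: a difference of 1.2 kcal/mol, and the methoxymethyl member lies lower.

The methoxymethyl member has a reaction energy of -14.2 kcal/mol in a conductor-like polarizable continuum model of toluene, the propyl member one of -12.4 kcal/mol; the difference comes to 1.8 kcal/mol, and the lower value belongs to the methoxymethyl member.

Subtracting the methoxymethyl member's reaction energy from the propyl member's gives the energy of a formal exchange: the propyl member's reaction forwards, the methoxymethyl member's backwards.

The methoxymethyl member's reaction energy shifts by +4.4 kcal/mol between the gas phase and the conductor-like model of toluene; the propyl member's shifts by +5.0 kcal/mol; the difference reads +1.2 kcal/mol in the gas phase and +1.8 kcal/mol in the conductor-like model of toluene and so changes by 0.6 kcal/mol.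

Within the class (271 counted pairs from 249 reactions), one reaction energy shifts by 5.8 kcal/mol and a pair's difference by 0.4 kcal/mol (median sizes); in eight pairs out of ten the difference changes by 0.7 kcal/mol at most; a lower member is named in the gas phase in 198 pairs; in the conductor-like model of toluene that member stays lower in 190, gives way in none, and the call is too close in 8; this pair is part of that count.

If the pair is a new one of this class, the difference in the conductor-like model of toluene can be put equal to the one in the gas phase, a rule that is off by 0.7 kcal/mol or less eight times out of ten; the ranking is kept in 190 of 198 ranked pairs; one reaction energy alone shifts by 5.8 kcal/mol in the median, at least double the 0.4 kcal/mol of a difference; the 0.7 kcal/mol reflects how the differences scatter, not how accurate the continuum model is.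

The rule, applied to this pair, misses by 0.6 kcal/mol, within the 0.7 kcal/mol allowed; the ranking is the same both times: the methoxymethyl member lies lower in the gas phase and in the conductor-like model of toluene.

How often such an estimate holds was counted on some computed cases of the class; for further cases it may hold less often.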